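Exam question: follow the reaction of `CC(C)/C=[S+]/[O-]` with `CC#CCO` from the reactant end to the product end, and state where the transition state lies and how the two new bonds change relative to each other.

At the reactant end every bond is as drawn on the left of the reaction: `CC(C)/[CH:3]=[S+:7]/[O-:4].C[C:1]#[C:6]CO>>CC(C)[C@@H:3]1[S:7][O:4][C:6](CO)=[C:1]1C`. In the sulfine, C3 carries a hydrogen and the isopropyl group and is double-bonded to S7. S7 has the formal positive charge and is single-bonded to O4, which has the formal negative charge. So C3, S7 and O4 form a chain of three atoms. In the alkyne, C1 and C6 are joined by a triple bond; C1 carries the methyl group and C6 the hydroxymethyl group.

As drawn, from left to right, this step is a 1,3-dipolar cycloaddition of a sulfine (a thiocarbonyl oxide) to an alkyne.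

This sulfine has two forms, and this step starts from the one with the larger group on carbon across from the oxygen; its barrier and reaction energy count from that form alone.

Comparing the two sides of the drawing, two bonds form: C3-C1 and O4-C6. They tie the two ends of the chain to the two alkyne carbons, and a ring of five atoms results, running C3, S7, O4, C6, C1. C3-S7 is double on the left and drops to a single bond on the right. C1-C6 is triple on the left and double in the ring, with the methyl group on C1 and the hydroxymethyl group on C6. The isopropyl group stays on C3, and the right-hand side carries no formal charges on S7 and O4.

Two conventions cover the numbers from here on. Unless something else is named, an energy here is an electronic energy at B3LYP-D3(BJ)/def2-SVP in the gas phase and a barrier is counted from the complex of the two partners. The bond orders are of Wiberg's kind, in the IAO basis.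

Where does the transition state lie? The transition state comes at 36% of the stretch of the path in which the bonds change. Judged by how far the bond changes have come at the transition state, 31% on average (under 40% early, over 60% late), the transition state is early; the per cent of the stretch says where it lies on the way, which is another measure.

The atoms to watch at the saddle point are C3 and C1 on one side of the ring and O4 and C6 on the other: 36% of the way along the stretch of the path in which the bonds change, the electronic energy at B3LYP-D3(BJ)/def2-SVP in the gas phase lies 18.8 kcal/mol above the complex of the two partners; C3-C1 measures 2.13 Å (bond order 0.40), O4-C6 measures 2.30 Å (0.24). In the calculation, the climb to this saddle point comes out as a barrier of 18.8 kcal/mol above the complex of the two partners, in electronic energy at B3LYP-D3(BJ)/def2-SVP in the gas phase. Beside it stands a barrier of 26.7 kcal/mol above the complex of the two partners, in electronic energy at ωB97M-V/def2-TZVP//B3LYP-D3(BJ)/def2-SVP in the gas phase.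

Do C3-C1 and O4-C6 change together or one after the other? Along the path C3-C1 changes before O4-C6. C3-C1 is half changed at 43% of the stretch of the path in which the bonds change, and O4-C6 is half changed at 60% of that stretch. Along the path the bonds change in one stage.

The next atoms to look at are again C3 and C1, then O4 and C6: 97% of the way along the stretch of the path in which the bonds change, the electronic energy at B3LYP-D3(BJ)/def2-SVP in the gas phase lies 32.7 kcal/mol below the complex of the two partners; C3-C1 measures 1.57 Å (bond order 0.97), O4-C6 measures 1.48 Å (0.94).

From the point at 97% of that stretch the energy has 20.0 kcal/mol yet to fall to the minimum at the product end of the path. The calculation gives a reaction energy that comes to -52.7 kcal/mol between the minima at the two ends of the path, in electronic energy at B3LYP-D3(BJ)/def2-SVP in the gas phase. The def2-SVP basis is too small for the bonds of oxidised sulfur. With the geometries unchanged, a better level, ωB97M-V/def2-TZVP, gives this step a reaction energy of -45.2 kcal/mol.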